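`C/[CH:2]=[CH:9]/[CH2:4][O:3]/[CH:8]=[CH:1]/c1cccc(C(F)(F)F)c1`

A methyl group sits on C2, and a phenyl ring with a trifluoromethyl group in the meta position sits on C1. C2 is double-bonded to C9, and C1 is double-bonded to C8. A chain of three single bonds links these two alkenes, running from C9 through C4 and O3 to C8, and both double bonds are trans as drawn. The molecule is an allyl vinyl ether: `C/[CH:2]=[CH:9]/[CH2:4][O:3]/[CH:8]=[CH:1]/c1cccc(C(F)(F)F)c1`. The drawn change joins the two substituted termini: C1-C2 forms and O3-C4 breaks. C8-O3 rises to a double bond, and C4-C9 rises to a double bond. C1-C8 drops to a single bond, and C9-C2 drops to a single bond. Written with its labels, the change runs `C/[CH:2]=[CH:9]/[CH2:4][O:3]/[CH:8]=[CH:1]/c1cccc(C(F)(F)F)c1>>C[C@@H:2]([CH:9]=[CH2:4])[C@H:1](c1cccc(C(F)(F)F)c1)[CH:8]=[O:3]`. The reacting atoms C1, C8, O3, C4, C9 and C2 form a ring of six atoms at both transition states.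

Both paths make and break the same bonds. They go by the names of their transition states, chair and boat. The chair path leads to `[CH2:4]=[CH:9][C@@H:2](C)[C@@H:1]([CH:8]=[O:3])c1cccc(C(F)(F)F)c1` and the boat path to `[CH2:4]=[CH:9][C@H:2](C)[C@@H:1]([CH:8]=[O:3])c1cccc(C(F)(F)F)c1`, two structures with the same configuration at C1 and opposite configurations at C2.

The forecaster reasoned that the chair would keep the partly formed C1-C2 bond staggered. The forecaster argued that the boat would eclipse the methyl and aryl groups across that bond and would carry a torsional penalty as well. It thought that the aryl group would act on both shapes almost equally. The meta trifluoromethyl group was thought to stand too far from the reacting atoms to add to the difference. The forecaster expected that the chair path would have the lower barrier. The forecaster judged that the gap would be of the size usual where each terminus carries one substituent.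

What follows is electronic energy at ωB97M-V/def2-TZVP on geometries from B3LYP-D3(BJ)/def2-SVP in the gas phase wherever nothing else is named, with each barrier counted from the reactant at its lowest located minimum. On the ordering of the two barriers, the blind forecast that the chair path would have the lower barrier holds: the barrier in electronic energy above the reactant at its lowest located minimum at ωB97M-V/def2-TZVP//B3LYP-D3(BJ)/def2-SVP in the gas phase on the chair path, 30.6 kcal/mol, is lower than that on the boat path, 34.1 kcal/mol. The blind forecast of 3.5 kcal/mol for the gap by which the chair path would lie below the other, both barriers taken in electronic energy above the reactant at its lowest located minimum at ωB97M-V/def2-TZVP//B3LYP-D3(BJ)/def2-SVP in the gas phase, came out exactly right, which counts as a hit. The chair path is favoured over the boat path, of the paths computed: the barrier in electronic energy above the reactant at its lowest located minimum at ωB97M-V/def2-TZVP//B3LYP-D3(BJ)/def2-SVP in the gas phase of the boat path lies 3.5 kcal/mol above that of the chair path.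

How far have the bonds moved at each saddle point? By bond order is meant the Wiberg bond order in the IAO basis, by charge the IAO charge, at B3LYP-D3(BJ)/def2-SVP. The transition state is central in both paths. At the chair transition state, C1-C2 is less advanced than O3-C4, and at the boat transition state, C1-C2 is less advanced than O3-C4. For the balance between the two bonds, the synchronicity at the boat transition state, 0.53, is smaller than that at the chair transition state, 0.60. The two paths are about the same in the mean share of their change in bond order that the two forming and breaking bonds have made, the charge on C1, the charge on O3, the charge on C4 and the charge on C2, all at the transition state.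

The products of the two paths come next: the reaction energy in electronic energy between the separate, relaxed molecules of the two sides at ωB97M-V/def2-TZVP//B3LYP-D3(BJ)/def2-SVP in the gas phase on the chair path, -13.3 kcal/mol, and that on the boat path, -13.4 kcal/mol, are about the same. Last comes the pair of barriers at the geometry's own level: the barrier in electronic energy above the reactant at its lowest located minimum at B3LYP-D3(BJ)/def2-SVP in the gas phase on the boat path, 27.1 kcal/mol, is higher than that on the chair path, 24.5 kcal/mol.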